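`N#C/[CH:2]=[CH:9]/[CH:5]=[CH2:3].COC(=O)[CH:1]=[CH2:6]`

Both reactions share the diene `[CH2:3]=[CH:5]/[CH:9]=[CH:2]/C#N`, whose terminal carbon C2 bears a cyano group and whose other end, C3, is an unsubstituted methylene. Each alkene has a methylene end, C6, and a substituted carbon, C1. The alkene `[CH2:6]=[CH:1]C(=O)OC` carries a methoxycarbonyl group on C1, and the alkene `[CH2:6]=[CH:1]C(=O)N(C)C` carries a dimethylcarbamoyl group there. C3-C6 forms, C2-C1 forms, and a six-membered ring closes with the two substituted carbons adjacent. The one change between the two reactions is the group on C1, an atom that gains a bond in this step.

The forecaster reasoned that the ester group would withdraw more strongly from the alkene than the dimethylamide group. It reasoned that the nitrogen lone pair would donate into the amide carbonyl. The alkene of the amide should then be less electrophilic. The forecaster thought the two methyl groups on nitrogen would push the amide carbonyl slightly out of conjugation. The forecaster assumed the cyano diene would still behave mainly as the electron-rich partner. The stronger acceptor should therefore react faster. The forecaster concluded that the methoxycarbonyl member would have the lower barrier by a definite margin.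

What follows is electronic energy at ωB97M-V/def2-TZVP on geometries from B3LYP-D3(BJ)/def2-SVP in the gas phase wherever nothing else is named, with each barrier counted from the separated molecules. The blind forecast that the methoxycarbonyl member would have the lower barrier does not hold: the barrier in electronic energy above the separated molecules at ωB97M-V/def2-TZVP//B3LYP-D3(BJ)/def2-SVP in the gas phase for the dimethylcarbamoyl member, 14.0 kcal/mol, is lower than that for the methoxycarbonyl member, 16.5 kcal/mol. As to the size of the gap, the blind forecast of 1.5 kcal/mol for the gap by which the methoxycarbonyl member would lie below the other, both barriers taken in electronic energy above the separated molecules at ωB97M-V/def2-TZVP//B3LYP-D3(BJ)/def2-SVP in the gas phase, came out 4.0 kcal/mol too large. Between the two members, the barrier in electronic energy above the separated molecules at ωB97M-V/def2-TZVP//B3LYP-D3(BJ)/def2-SVP in the gas phase of the methoxycarbonyl member lies 2.5 kcal/mol above that of the dimethylcarbamoyl member.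

Attention now moves to the transition states. C1 carries the varied group, and C2 bears the cyano group. The bond between them, C2-C1, is the one to ask about next, with C3-C6 beside it between the two methylene ends. C3-C6 at the transition state of the methoxycarbonyl member, 2.04 Å, is shorter than C2-C1, 2.51 Å, and C2-C1 at the transition state of the dimethylcarbamoyl member, 2.50 Å, is longer than C3-C6, 2.03 Å. Progress along each bond needs a measure: the bond orders are of Wiberg's kind, in the IAO basis, at B3LYP-D3(BJ)/def2-SVP. At the transition state of the methoxycarbonyl member, C2-C1 is less advanced than C3-C6, and at the transition state of the dimethylcarbamoyl member, C2-C1 is less advanced than C3-C6. Along the path as a whole, the transition state is early in both members. Set side by side, the two members are about the same in the C3-C6 distance, the C2-C1 distance, the mean share of their change in bond order that the two forming bonds have made and the synchronicity, all at the transition state.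

The step ends in the ring products. The product `COC(=O)[C@H]1CCC=C[C@H]1C#N` comes with a reaction energy for the methoxycarbonyl member of -43.8 kcal/mol in electronic energy between the separate, relaxed molecules of the two sides at ωB97M-V/def2-TZVP//B3LYP-D3(BJ)/def2-SVP in the gas phase. The product `CN(C)C(=O)[C@H]1CCC=C[C@H]1C#N` comes with a reaction energy for the dimethylcarbamoyl member of -42.8 kcal/mol in electronic energy between the separate, relaxed molecules of the two sides at ωB97M-V/def2-TZVP//B3LYP-D3(BJ)/def2-SVP in the gas phase. Last comes the comparison of the two barriers at the level of the geometries: the barrier in electronic energy above the separated molecules at B3LYP-D3(BJ)/def2-SVP in the gas phase for the methoxycarbonyl member, 9.0 kcal/mol, is higher than that for the dimethylcarbamoyl member, 6.3 kcal/mol.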